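Where on its path does the saddle point of `C[SiH:1](C)[CH2:2][C:5](c1ncco1)=[O:3]>>C[SiH:1](C)[O:3][C:5](c1ncco1)=[CH2:2]` lie, and does this step go with the others of its class?

Si1-O3 has to form and Si1-C2 has to break: those are the two bonds made and broken, and both of them are at silicon. Alongside them, C2-C5 rises to a double bond and C5-O3 drops to a single bond. As drawn, from left to right, this step is a 1,3-shift of a silyl group from carbon to oxygen.

Let us walk through the reactant atom by atom, starting at silicon, and take our time over it. Si1 carries two methyl groups and one hydrogen, and it is also bonded to C2. C2 is a methylene carbon with two hydrogens, and it stands between Si1 and C5. C5 is the carbonyl carbon of a ketone: it has a double bond to O3, a single bond to C2 and a single bond to a ring carbon. So the reactant is a ketone with a dimethylsilyl group on the carbon next to the carbonyl group.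

Now the ring. It is a five-membered oxazole with three carbons, one nitrogen and one oxygen. Its point of attachment is the ring carbon that stands between the ring nitrogen and the ring oxygen, and it bears one substituent, the acyl chain just described.

Next, look at what links the two ends of the shift. C2 and O3 are both bonded to C5, and they are not bonded to each other. Si1 starts on C2 and ends on O3, so the silyl group moves between two atoms that share the neighbour C5. The two methyl groups and the hydrogen stay on Si1 in the product, and the oxazole ring is drawn the same on both sides.

That brings us to the product, a silyl enol ether. O3 is now bonded to Si1 and to C5. C2 is now a methylene end with two hydrogens, doubly bonded to C5, and C5 still carries the oxazole ring.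

A bond's progress is the share made of its change in Wiberg bond order from end to end of the path; the energies, electronic, in the gas phase, at B3LYP-D3(BJ)/def2-SVP, count from the minimum at the reactant end of the path. The step has a barrier of 35.9 kcal/mol and a reaction energy of -7.1 kcal/mol. The saddle point has Si1-O3 at 1.98 Å (bond order 0.41) and Si1-C2 at 2.29 Å (bond order 0.38). On the mean the two forming and breaking bonds have come 54% of their way at the saddle point; the 136 steps of its class computed alike show a median of 54%, eight of ten between 52% and 55%: this step lies at that median. Halved at the median of their reaction energies, -7.9 kcal/mol, these steps show a median of 53% at the saddle points of the more downhill half and of 54% in the other half: within a point of each other: in this class the two halves do not part; this step is of the less downhill half. Its class beside two others computed alike, in the order of their median reaction energies; each gives that median and the median of how far the bonds have come at the saddle points: a 1,3-dipolar cycloaddition of an azomethine imine to an alkene, 126 steps: -37.4 kcal/mol, 31%; a [2+2] cycloaddition of a ketene with a carbonyl compound to a beta-lactone, 376 steps: -30.4 kcal/mol, 34%; this step's class, 136 steps: -7.9 kcal/mol, 54%. A next step of this step's class has 2 points to allow for around the class's median: eight of ten or more of its steps keep within that.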